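`CO[C@:7]12[CH:8]=[CH:5][C@H:6]([C:2](=O)[O:1]1)[C:3](C(F)(F)F)=[CH:9]2`

Take the bicyclic reactant: a methoxy group sits on C7, a single hydrogen on C6, and the trifluoromethyl group on C3, the carbon right beside C6. C7 also bears O1, the ring oxygen of an ester bridge, and C6 also bears C2, the carbonyl carbon of that bridge. The step as drawn is `CO[C@:7]12[CH:8]=[CH:5][C@H:6]([C:2](=O)[O:1]1)[C:3](C(F)(F)F)=[CH:9]2>>CO[c:7]1[cH:8][cH:5][cH:6][c:3](C(F)(F)F)[cH:9]1.O=[C:2]=[O:1]`. The step drawn here, read from left to right, is a retro-Diels-Alder loss of carbon dioxide from the bicyclic adduct of a 2-pyrone and an alkyne. C7 and C6 are the two bridgeheads, joined by three bridges of two atoms each: O1 and C2 form the ester, C8 and C5 a carbon-carbon double bond with a hydrogen on each carbon, and C9 and C3 a second double bond with a hydrogen on C9. Any two of these bridges make a six-membered ring with the bridgeheads. Two bonds break, C6-C2 and C7-O1, and the ester bridge comes away from both bridgeheads. O1-C2 rises to a double bond, and C2 with its two oxygens leaves as carbon dioxide. What is new in the other product, `CO[c:7]1[cH:8][cH:5][cH:6][c:3](C(F)(F)F)[cH:9]1`, is a benzene ring made of the six carbons C7, C8, C5, C6, C3 and C9. On this ring C7 bears the methoxy group and C6 its hydrogen, and the methoxy and trifluoromethyl groups stand meta to each other across C9. Electronic energies in the gas phase, barriers from the reactant at its lowest located minimum; both levels on geometries from B3LYP-D3(BJ)/def2-SVP. 7.2 kcal/mol at B3LYP-D3(BJ)/def2-SVP, 11.6 kcal/mol at ωB97M-V/def2-TZVP: this step's barrier moves by +4.4 kcal/mol between the two. That move has a median of +4.8 kcal/mol in its class (357 steps computed alike) and runs from +4.3 kcal/mol to +5.3 kcal/mol in eight of ten: this step lies inside that span. The barrier at ωB97M-V/def2-TZVP of a next step computed alike is estimated by its barrier at B3LYP-D3(BJ)/def2-SVP with the class's median added, give or take 0.5 kcal/mol: the sum lay that near in eight of ten or more of the steps counted. 4.4 kcal/mol is this step's miss with nothing added, 0.4 kcal/mol its miss with the median added (7.2 kcal/mol gives 12.0 kcal/mol, against 11.6 kcal/mol at ωB97M-V/def2-TZVP); the second is within the allowance. The 357 steps counted include this step.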